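`O=[C:10]1[C@H:9]2[CH:1]=[CH:3][C@@:5](c3ccccc3)([O:4]1)[CH:11]=[C:2]2CO`

One group is all that separates these two reactions: the phenyl group on C5 in `O=[C:10]1[C@H:9]2[CH:1]=[CH:3][C@@:5](c3ccccc3)([O:4]1)[CH:11]=[C:2]2CO` becomes a trifluoromethyl group in `O=[C:10]1[C@@H:9]2[CH:1]=[CH:3][C@:5](C(F)(F)F)([O:4]1)[CH:11]=[C:2]2CO`. Everything else stays as drawn, the hydroxymethyl group on C2 included. What do you see in these structures? A six-membered carbon ring with two double bonds, and a bridge across it. The bridge is C10 and O4, running from C9 to C5.

Now follow the phenyl member as drawn: `O=[C:10]1[C@H:9]2[CH:1]=[CH:3][C@@:5](c3ccccc3)([O:4]1)[CH:11]=[C:2]2CO>>O=[C:10]=[O:4].OC[c:2]1[cH:9][cH:1][cH:3][c:5](-c2ccccc2)[cH:11]1`. Two bonds break, C9-C10 and C5-O4. The bridge leaves as carbon dioxide, and the carbon ring ends up as a benzene ring. The trifluoromethyl member is drawn the same way, with its own group on C5.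

Where does the varied group sit relative to all this? Directly on a reacting atom: C5 is the carbon that loses its bond to O4. C9-C10 breaks at the other end of the bridge, across the ring from the group. That leaves you two open questions. What does the swap do to the barrier? And which breaking bond responds, the one on the carbon that carries the group or the one across the ring?

Energies now. Unless something else is named, an energy here is an electronic energy at ωB97M-V/def2-TZVP on geometries from B3LYP-D3(BJ)/def2-SVP in the gas phase, and a barrier is counted from the reactant at its lowest located minimum. For this pair, the calculation has it that from the trifluoromethyl member to the phenyl member the barrier in electronic energy above the reactant at its lowest located minimum at ωB97M-V/def2-TZVP//B3LYP-D3(BJ)/def2-SVP in the gas phase goes down by 5.1 kcal/mol, from 20.2 kcal/mol to 15.1 kcal/mol.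

On to the transition states, one bond at a time, and you need a yardstick for that: the bond orders are of Wiberg's kind, in the IAO basis, at B3LYP-D3(BJ)/def2-SVP. Take C5-O4, the bond on the carbon that was changed. The share of its change in bond order that C5-O4 has made at the transition state of the trifluoromethyl member, 50%, and that at the transition state of the phenyl member, 46%, are about the same. Now go across the ring to C9-C10. Here the share of its change in bond order that C9-C10 has made at the transition state of the trifluoromethyl member, 27%, is larger than that at the transition state of the phenyl member, 17%. Which bond is further along inside each member? At the transition state of the trifluoromethyl member, C9-C10 is less advanced than C5-O4, and C5-O4 is further along than C9-C10 at the transition state of the phenyl member. Look at the two bonds as one unit: the mean share of their change in bond order that the two breaking bonds have made at the transition state of the phenyl member, 31%, is smaller than that at the transition state of the trifluoromethyl member, 39%. How evenly do they change? The synchronicity at the transition state of the phenyl member, 0.53, is smaller than that at the transition state of the trifluoromethyl member, 0.70. And the place on the path? The transition state is early in both members.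

Where does the step end, once carbon dioxide has gone? The reaction energy in electronic energy between the separate, relaxed molecules of the two sides at ωB97M-V/def2-TZVP//B3LYP-D3(BJ)/def2-SVP in the gas phase for the trifluoromethyl member, -43.9 kcal/mol, and that for the phenyl member, -43.0 kcal/mol, are about the same. Go back to the two barriers for a moment: the barrier in electronic energy above the reactant at its lowest located minimum at B3LYP-D3(BJ)/def2-SVP in the gas phase for the trifluoromethyl member, 14.7 kcal/mol, is higher than that for the phenyl member, 10.2 kcal/mol.

Does the progress of C9-C10 at the transition state go along with the barrier here?

In this pair the lower barrier in electronic energy above the reactant at its lowest located minimum at ωB97M-V/def2-TZVP//B3LYP-D3(BJ)/def2-SVP in the gas phase goes with the smaller share of its change in bond order that C9-C10 has made at the transition state.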